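Start with what is drawn: `C[C:4]#[N+:7][N-:6]/[CH:10]=[C:8](/Br)[CH3:5]>>C/[CH:4]=[N:7]/[N:6]=[CH:10]\[C:8](Br)=[CH2:5]`. On the left, C4 carries a methyl group and a triple bond to N7. N7 carries the formal positive charge and N6 the formal negative one. N6 sits on C10, the near carbon of the vinyl group. C8, the far vinyl carbon, bears a bromine and the methyl carbon C5, and C5 holds H5. On the right, the former H5 sits on C4. So H5-C5 breaks and H5-C4 forms. The chain is redrawn as well: C5-C8 rises to a double bond, C10-N6 rises to a double bond, C8-C10 drops to a single bond, and N7-C4 is drawn double. The step drawn here, read from left to right, is a [1,6] shift of hydrogen from a methyl group, cis to the dipole on the far carbon of the vinyl group, to the nitrile carbon of an N-vinyl nitrile imine, giving an azine. This shift is one of two rival steps of this nitrile imine, and this calculation does not show it to beat the other, ring closure to a 4H-pyrazole.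

Open questions: where does H5 stand at the saddle point, how far has each bond come, and does H5 carry charge across? For the bond lengths, the H5-C5 bond starts at an H5-C5 distance of 1.10 Å at the reactant end of the path, and the H5-C4 bond ends at an H5-C4 distance of 1.10 Å at the product end of the path. The optimised saddle point has lengths of 1.38 Å for H5-C4 and 1.35 Å for H5-C5 at the transition state.

For the rest of these notes, the charges are IAO charges and the bond orders are of Wiberg's kind, in the IAO basis, at B3LYP-D3(BJ)/def2-SVP. The two bonds to H5 come out as H5-C4 with a bond order of 0.43 at the transition state and H5-C5 with a bond order of 0.49. H5-C4 has covered 47% of the way to its product bond order, and H5-C5 has covered 49% of the way to its product bond order. Which of the two has come further? At the transition state, H5-C5 and H5-C4 are about equally far along, with a synchronicity of 0.98 at the transition state. Along the chain, the saddle point has C5-C8 with a bond order of 1.30 at the transition state and C10-N6 with a bond order of 1.32. The same structure has C8-C10 with a bond order of 1.49 and N7-C4 with a bond order of 1.97. Where on the path does this point lie? The transition state is central, and the path runs in one stage.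

Now the charge question. H5 has 0.14 e on H5 at the reactant end of the path and 0.13 e on H5 at the transition state. The carbon it leaves has -0.39 e on C5 at the reactant end of the path and -0.35 e on C5 at the transition state. The carbon it approaches has 0.01 e on C4 at the reactant end of the path and 0.02 e on C4 at the transition state.

How high is the climb, and where does the step end? From here on, energies are given in free energy (low modes after Grimme, 1 M) at ωB97M-V/def2-TZVP//B3LYP-D3(BJ)/def2-SVP in the gas phase and a barrier is counted from the minimum at the reactant end of the path, unless something else is named. The computed climb comes out as a barrier of 21.5 kcal/mol above the minimum at the reactant end of the path, in free energy (low modes after Grimme, 1 M) at ωB97M-V/def2-TZVP//B3LYP-D3(BJ)/def2-SVP in the gas phase. The step closes with a reaction energy that comes to -24.8 kcal/mol between the minima at the two ends of the path, in free energy (low modes after Grimme, 1 M) at ωB97M-V/def2-TZVP//B3LYP-D3(BJ)/def2-SVP in the gas phase.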